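Start with what hangs on the reacting atoms in `CCC[C:5](=[CH2:4])[CH2:6][Se@:1](C)=[O:8]`. Selenium, Se1, carries a methyl group and a doubly bonded oxygen, O8, and its third bond goes to the methylene carbon C6. C6 is joined to C5, a carbon with no hydrogen of its own: C5 bears a straight propyl chain and is double-bonded to the end methylene C4. That makes an allyl frame of three carbons, with selenium on one end and two hydrogens on each of C4 and C6. The whole change as drawn is `CCC[C:5](=[CH2:4])[CH2:6][Se@:1](C)=[O:8]>>CCC[C:5]([CH2:4][O:8][Se:1]C)=[CH2:6]`. As drawn, from left to right, this step is a [2,3]-sigmatropic rearrangement of an allylic sulfoxide or selenoxide (the Mislow-Evans type).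

Take the bonds in turn. C4-O8 forms, a new carbon-oxygen bond at the methylene end of the double bond. At the other end of the frame, C6-Se1 breaks, and the carbon-selenium link is gone. Along the frame, C4-C5 drops to a single bond and C5-C6 rises to a double bond. Se1-O8 drops to a single bond, and selenium and oxygen remain joined. At the saddle point the reacting atoms form a ring of five atoms: Se1, O8, C4, C5 and C6. The propyl chain on C5 and the methyl group on Se1 sit outside every bond change. Neither structure as drawn carries a formal charge. Se1 is drawn with a defined configuration in the reactant, and the product drawing carries no such mark. The product, `CCC[C:5]([CH2:4][O:8][Se:1]C)=[CH2:6]`, has a new carbon-oxygen-selenium chain: C4 is now a methylene between C5 and O8, C6 is the end methylene of the double bond, and Se1 bears two groups, the methyl group and O8.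

Geometries from B3LYP-D3(BJ)/def2-SVP; on them electronic energies in the gas phase, barriers from the reactant at its lowest located minimum. This step's barrier is 10.5 kcal/mol at B3LYP-D3(BJ)/def2-SVP and 18.7 kcal/mol at ωB97M-V/def2-TZVP: it moves by +8.2 kcal/mol. The 114 steps of its class computed alike show +12.1 kcal/mol in the median for that change, eight of ten between +7.4 kcal/mol and +13.5 kcal/mol: this step lies inside that span. A next step of this class computed alike: its barrier at B3LYP-D3(BJ)/def2-SVP plus the class's median, give or take 4.7 kcal/mol, is what to expect at ωB97M-V/def2-TZVP: it held in eight of ten or more of these steps. For this step too the sum came within the allowance: 22.6 kcal/mol, 3.9 kcal/mol from its barrier at ωB97M-V/def2-TZVP; without the median added the miss is 8.2 kcal/mol; this step is one of the 114 steps counted.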